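Which bonds does the step `C[C:2](C)=[S+:7][O-:3].c1ccc(C[C:5]#[CH:1])nc1>>C[C:2]1(C)[S:7][O:3][CH:1]=[C:5]1Cc1ccccn1` make, and which does it change, between which labelled atoms? In the sulfine `C[C:2](C)=[S+:7][O-:3]`, C2 bears two methyl groups and is double-bonded to S7, which carries a positive formal charge and is bonded to O3, which carries a negative one. In the alkyne `[CH:1]#[C:5]Cc1ccccn1`, the terminal carbon C1 bears one hydrogen, and C5, triple-bonded to C1, bears a methylene group that links it to a pyridine ring at the ring carbon next to the nitrogen. The step drawn here, read from left to right, is a 1,3-dipolar cycloaddition of a sulfine (a thiocarbonyl oxide) to an alkyne. The product `C[C:2]1(C)[S:7][O:3][CH:1]=[C:5]1Cc1ccccn1` is a five-membered ring of C2, S7, O3, C1 and C5, and S7 and O3 carry no formal charge. Two bonds form: C2-C5 joins the carbon with the two methyl groups to the alkyne carbon with the methylene group, and O3-C1 joins the oxygen to the alkyne carbon with the hydrogen. No bond is gone on the product side. C2-S7 drops to a single bond, which leaves S7 in the ring as a sulfur bonded to C2 and O3. C5-C1 is a double bond in the product, the one double bond of the ring. Both levels are run on one set of geometries, from B3LYP-D3(BJ)/def2-SVP; the comparison is of electronic energies in the gas phase; a reaction energy is the difference between the separate, relaxed molecules of the two sides. This step's reaction energy is -59.4 kcal/mol at B3LYP-D3(BJ)/def2-SVP and -47.3 kcal/mol at ωB97M-V/def2-TZVP; the shift is +12.1 kcal/mol. For this class (679 counted steps), shifts run from +9.0 kcal/mol to +13.7 kcal/mol in eight cases of ten, with a median of +11.6 kcal/mol; this step, one of those counted, lies inside that span. For a further step in this class, the reaction energy at ωB97M-V/def2-TZVP is estimated as the one at B3LYP-D3(BJ)/def2-SVP plus 11.6 kcal/mol; 2.6 kcal/mol is the margin, that span's farthest reach from its median; it is the shift's spread that the margin measures: how near either level comes to the true value is another matter. This step by the rule: -59.4 kcal/mol plus 11.6 kcal/mol comes to -47.8 kcal/mol; the value computed at ωB97M-V/def2-TZVP is -47.3 kcal/mol, a gap of 0.5 kcal/mol, inside the margin.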